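Which bonds change when this nitrile imine shifts a hydrogen, and what sits at the atoms involved? Let us read the groups off the drawing: `C[C:6]#[N+:1][N-:2][C:9](c1ccco1)=[C:5](C)[CH3:10]>>C/[CH:6]=[N:1]/[N:2]=[C:9](/c1ccco1)[C:5](C)=[CH2:10]`. On the left, C6 carries a methyl group and a triple bond to N1, which bears the formal positive charge. N2 bears the formal negative charge and is singly bonded to C9. C9 carries a furan ring, joined through the ring carbon next to oxygen, and a double bond to C5. C5 carries two methyl groups, and one of them is C10, with H10 among its three hydrogens. The step drawn here, read from left to right, is a [1,6] shift of hydrogen from a methyl group, cis to the dipole on the far carbon of the vinyl group, to the nitrile carbon of an N-vinyl nitrile imine, giving an azine. This shift is one of two rival steps of this nitrile imine, and this calculation does not show it to beat the other, ring closure to a 4H-pyrazole. The product on the right is an azine with no formal charges. H10 passes from C10 to C6: H10-C6 forms and H10-C10 breaks. N1-C6 is a double bond on the product side, and C6 carries the former H10 beside its methyl group. C10 becomes a methylene end on C5, and C10-C5 rises to a double bond. C5-C9 drops to a single bond, and C9-N2 rises to a double bond. The comparison is of electronic energies in the gas phase; each reaction energy is taken between the reactant and the product, each at its lowest located minimum; the two levels differ in how the energy is computed, not in the structures: the geometries are those of B3LYP-D3(BJ)/def2-SVP. This step's reaction energy reads -20.7 kcal/mol at B3LYP-D3(BJ)/def2-SVP and -22.6 kcal/mol at B3LYP-D3(BJ)/def2-TZVP; that is a shift of -1.9 kcal/mol. For this class (99 counted steps), shifts run from -1.9 kcal/mol to -0.7 kcal/mol in eight cases of ten, with a median of -1.4 kcal/mol; this step, one of those counted, lies at the lower end of that span. With a further step of this class in hand, the class's rule gives that step's reaction energy at B3LYP-D3(BJ)/def2-TZVP as the one at B3LYP-D3(BJ)/def2-SVP less 1.4 kcal/mol, with a margin of 0.7 kcal/mol, that span's farthest reach from its median; the margin tells how well the one level can stand in for the other in this class, not how accurate either is. For this step the rule yields -20.7 kcal/mol less 1.4 kcal/mol, that is -22.1 kcal/mol; the calculation at B3LYP-D3(BJ)/def2-TZVP has -22.6 kcal/mol; the difference, 0.5 kcal/mol, is inside the margin; if the 1.4 kcal/mol is left out, the gap comes to 1.9 kcal/mol.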